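Question: for the addition of `CC(=O)[C:7]#[N+:3][O-:8]` to `[CH2:2]=[CH:6]C(OC)OC`, how high is the barrier, and what does each of the levels applied to this saddle point give for it?

Answer. Two bonds have to be made: C7-C2 forms and O8-C6 forms. No bond of the drawn structures is broken outright. C7-N3, drawn triple in the reactant, is a double bond in the product, and C2-C6 drops to a single bond. With labels the step is `CC(=O)[C:7]#[N+:3][O-:8].COC(OC)[CH:6]=[CH2:2]>>COC(OC)[C@@H:6]1[O:8][N:3]=[C:7](C(C)=O)[CH2:2]1`.

C7 carries the acetyl group and is joined to N3, which in turn is joined to O8. N3 has a formal positive charge and O8 a formal negative one. In the alkene, C2 is the methylene end and C6 carries the carbon with the two methoxy groups. C7 joins the methylene end, O8 joins the substituted carbon, and so a ring closes in `COC(OC)[C@H:6]1[CH2:2][C:7](C(C)=O)=[N:3][O:8]1`, where both formal charges are gone. At the saddle point the reacting atoms C7, N3, O8, C6 and C2 form a ring of five atoms.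

The saddle point and the minima on both sides were optimised at B3LYP-D3(BJ)/def2-SVP; every other level enters as a single point on those geometries. What is open: how high is the climb at the geometry's own level, what do the other two levels make of it, and by how much does each differ?

A convention comes before the energies: energies are given in electronic energy at B3LYP-D3(BJ)/def2-SVP in the gas phase, unless something else is named, and a barrier is counted from the separated molecules. For the climb, on the geometries optimised at B3LYP-D3(BJ)/def2-SVP, the saddle point's and those of the minima on both sides, the barrier in electronic energy above the separated molecules in the gas phase comes to 3.7 kcal/mol at B3LYP-D3(BJ)/def2-SVP, 4.3 kcal/mol at PBE0-D3(BJ)/def2-SVP and 8.2 kcal/mol at ωB97M-V/def2-TZVP.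

Next the same basis set with another functional: in electronic energy in the gas phase, the change from B3LYP-D3(BJ)/def2-SVP to PBE0-D3(BJ)/def2-SVP//B3LYP-D3(BJ)/def2-SVP moves the barrier, counted from the separated molecules, by 0.6 kcal/mol, which counts as about the same. The product side has a reaction energy in electronic energy between the separate, relaxed molecules of the two sides at B3LYP-D3(BJ)/def2-SVP in the gas phase that comes to -50.9 kcal/mol. The second level yields a reaction energy in electronic energy between the separate, relaxed molecules of the two sides at PBE0-D3(BJ)/def2-SVP//B3LYP-D3(BJ)/def2-SVP in the gas phase that comes to -57.5 kcal/mol.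

For the third level, the computed result is a reaction energy in electronic energy between the separate, relaxed molecules of the two sides at ωB97M-V/def2-TZVP//B3LYP-D3(BJ)/def2-SVP in the gas phase that comes to -57.4 kcal/mol. As for its barrier, in electronic energy in the gas phase, the change from B3LYP-D3(BJ)/def2-SVP to ωB97M-V/def2-TZVP//B3LYP-D3(BJ)/def2-SVP raises the barrier, counted from the separated molecules, by 4.4 kcal/mol.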